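`COC[N+:4]([BH-:1](C)C)=[C:6](C)C>>COC[N:4]([B:1](C)C)[CH:6](C)C`

`C[BH-:1](C)[N+:4](C(F)F)=[C:6](C)C>>C[B:1](C)[N:4](C(F)F)[CH:6](C)C`

The two reactions drawn here belong to one class: read from left to right, each is a hydride shift from boron to carbon in the Lewis adduct of a borane and an imine.

The reacting core is the same in the methoxymethyl member and the difluoromethyl member. B1 carries two methyl groups and H1, bears a formal negative charge, and is bonded to N4, which bears a formal positive charge. N4 is joined by a double bond to C6, and C6 carries two methyl groups. In both reactions the H1-C6 bond forms and the B1-H1 bond breaks, which moves H1 from B1 to C6, and C6-N4 drops to a single bond. The one group that is changed is the third substituent on N4: a methoxymethyl group in the methoxymethyl member, a difluoromethyl group in the difluoromethyl member. In the methoxymethyl group, the carbon attached to N4 is a methylene that bears a methoxy oxygen; in the difluoromethyl group, that carbon bears two fluorine atoms and one hydrogen. This group stands directly on N4, the atom between B1 and C6, and so sits next to both atoms that exchange H1. Each product is a neutral molecule in which N4 is bonded to the varied group, to a three-coordinate B1 with its two methyl groups, and to C6, now the central carbon of an isopropyl group with the former H1 on it.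

The two barriers have one kind of zero: the reactant at its lowest located minimum; the level and the medium stay the same throughout: B3LYP-D3(BJ)/def2-SVP, in the gas phase; which barrier is the lower is said only for gaps over 1.0 kcal/mol; the geometries come from B3LYP-D3(BJ)/def2-SVP for both kinds of energy, the harmonic frequencies from the same level; to get the zero-point-corrected energy, the harmonic vibrations' zero-point energy is added to the electronic energy. The methoxymethyl member comes to a barrier of 23.9 kcal/mol in electronic energy, the difluoromethyl member to one of 20.7 kcal/mol: the two lie 3.2 kcal/mol apart, and the difluoromethyl member has the lower barrier. In the zero-point-corrected energy the calculation gives 22.6 kcal/mol for the methoxymethyl member and 19.5 kcal/mol for the difluoromethyl member; the gap is 3.1 kcal/mol, and the lower barrier is the difluoromethyl member's. From electronic energy to the zero-point-corrected energy the methoxymethyl member's barrier moves by -1.3 kcal/mol and the difluoromethyl member's by -1.2 kcal/mol; taken as the difluoromethyl member's barrier less the methoxymethyl member's, the gap is -3.2 kcal/mol in electronic energy and -3.1 kcal/mol in the zero-point-corrected energy, a move of 0.1 kcal/mol. For the 115 pairs counted in this class, which 80 reactions make up, a gap moves by 0.3 kcal/mol in the median where a barrier moves by 1.3 kcal/mol (sizes alone), and by 0.4 kcal/mol or less in eight pairs of ten; among the 75 pairs with a called gap in electronic energy the order is the same in the zero-point-corrected energy for 72, the other way round for none and too close to call for 3; this pair is one of those counted. If a further pair of this class is in question, the estimate of the gap in the zero-point-corrected energy is the gap in electronic energy, to within 0.4 kcal/mol in eight cases of ten; a barrier by itself moves by 1.3 kcal/mol in the median, at least twice as far as a gap (0.3 kcal/mol); what is counted is how the change of the kind of energy carries through a pair, not the error of the harmonic treatment. Here the gap moves by 0.1 kcal/mol and so lies within the 0.4 kcal/mol that eight of ten keep; and the order stands: the lower barrier is the difluoromethyl member's in electronic energy and in the zero-point-corrected energy.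

How often such an estimate holds was counted on some computed cases of the class; for further cases it may hold less often.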